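Looking at the two drawings, the forecaster thought of an acyl shift tied to a ring closure. Let us put the reaction on the board, `C=[C:4](O[C:8](N)=[O:3])[C:2](C)=O>>C=[C:4]1O[C:8]1(N)[O:3][C:2](C)=O`, and read what the drawing itself says. In the reactant C4 carries a methylene group, the acetyl carbon C2 and the oxygen that leads on to the carbamate carbon C8. In the product C4, that oxygen and C8 make a ring of three atoms. The amino group stays on C8. O3 now links C8 to the acetyl carbon C2. Two bonds form, C8-C4 and C2-O3. One bond, C4-C2, breaks. C8-O3 drops to a single bond.

We retell the reasoning from the structures alone. The forecaster expected everything about the product to cost energy. It reasoned that the small ring with its exocyclic methylene would be a poor place to end up. It thought that the carbamate would give up its amide-type stabilisation once C8 becomes tetrahedral, and that the conjugation of the double bond with the acetyl group would be destroyed. The forecaster mistakenly judged a carbonyl carbon to be a poor migrating group, though acyl groups generally migrate readily. It pictured C2 held over a frame of four atoms while two bonds change at once. Some help was expected from the amino group on C8 and from a C4 that would stay trigonal, but the forecaster thought these effects small against the penalty. The barrier should therefore lie above that of ordinary pericyclic shifts. The forecaster argued that a costly product should lend its looks to the transition state. It expected C8-C4 to be largely made there, C4-C2 largely gone and C2-O3 on its way, and it guessed a late position.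

Now we go to the optimised saddle point, where the reacting atoms form a ring of four. We begin with the ring-closing bond, for which the geometry shows a C8-C4 distance of 1.79 Å at the transition state. On that length, the forecast of 1.95 Å for C8-C4 came out 0.16 Å too long. For scale, the same contact ends as a C8-C4 distance of 1.44 Å at the product end of the path. Next we ask where the acetyl carbon sits relative to its new oxygen, and we find a C2-O3 distance of 1.62 Å at the transition state. The forecast of 1.90 Å for C2-O3 came out 0.28 Å too long. The old bond starts from a C4-C2 distance of 1.51 Å at the reactant end of the path and stands as a C4-C2 distance of 2.12 Å at the transition state.

Lengths are one measure of the bonds; we want another, and a word on terms belongs here: by bond order is meant the Wiberg bond order in the IAO basis, by charge the IAO charge, at B3LYP-D3(BJ)/def2-SVP. With that settled, C8-C4 has covered 40% of the way to its product bond order at the transition state, and C2-O3 has covered 56% of the way to its product bond order. By this measure, the guess that C8-C4 would be further along than C2-O3 does not hold. For the breaking bond, C4-C2 has covered 69% of the way to its product bond order. Over the set, the three forming and breaking bonds have made 55% of their change in bond order on average. As to where the saddle point lies on the path, the blind forecast that the transition state would be late does not hold: the saddle point is central.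

What remains is the height of the climb. Before any energy goes on the board we fix the convention: what follows is electronic energy at ωB97M-V/def2-TZVP on geometries from B3LYP-D3(BJ)/def2-SVP in the gas phase wherever nothing else is named, with each barrier counted from the minimum at the reactant end of the path. The end point of the path lies at a 36.8 kcal/mol reaction energy in electronic energy between the minima at the two ends of the path at ωB97M-V/def2-TZVP//B3LYP-D3(BJ)/def2-SVP in the gas phase. Across the three methods we have, the barrier in electronic energy above the minimum at the reactant end of the path in the gas phase, always with the saddle point and the minima on both sides as optimised at B3LYP-D3(BJ)/def2-SVP, comes to 84.3 kcal/mol at B3LYP-D3(BJ)/def2-SVP, 83.7 kcal/mol at M06-2X/def2-TZVP and 83.1 kcal/mol at ωB97M-V/def2-TZVP. Concerning the barrier, the blind forecast of 55.0 kcal/mol for the barrier in electronic energy above the minimum at the reactant end of the path at ωB97M-V/def2-TZVP//B3LYP-D3(BJ)/def2-SVP in the gas phase came out 28.1 kcal/mol too low.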